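Student: When these two molecules close to a ring, what happens at the reacting atoms, and how high is the climb?

Begin with the drawing. Partner A is `[O-:1][N+:7]#[C:2]C(F)(F)F`, which bears O1, C2 and N7, and partner B is `[CH2:4]=[CH:6]SC`, which bears C4 and C6. In partner A a trifluoromethyl group sits on C2, which is triply bonded to N7, and N7 carries the formal positive charge next to the negatively charged O1. In partner B the methylthio group sits on C6, while C4 is an unsubstituted methylene end. The product is a ring of five atoms. To reach it, C2-C4 forms and O1-C6 forms. The triple bond C2-N7 drops to a double bond, and C4-C6 drops to a single bond.

Now to what one would expect from the structures alone. The forecaster reasoned that the trifluoromethyl group makes partner A electrophilic, and it reasoned that the sulfur lone pair pushes electron density onto C4. It thought that the strongest interaction should therefore run between C4 and C2. The forecaster argued that C6 could bear positive character next to sulfur, so that the oxygen would lag. The carbon-carbon bond was thus expected to be the further developed of the two at the transition state and the shorter contact. The forecaster judged the electronic match to be good, so it expected an easier climb than with an unactivated alkene.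

Turn to the optimised saddle point, where the reacting atoms form a ring of five atoms. It shows lengths of 2.18 Å for C2-C4 and 2.77 Å for O1-C6 at the transition state. For the carbon-carbon contact, the forecast of 2.17 Å for C2-C4 is 0.01 Å shorter than the calculated value and counts as a hit. On the oxygen side, the forecast of 2.45 Å for O1-C6 is 0.32 Å shorter than the calculated value. How far has each bond come? A word on definitions: the charges are IAO charges and the bond orders are of Wiberg's kind, in the IAO basis, at B3LYP-D3(BJ)/def2-SVP. By that count C2-C4 stands at 29% of its change in bond order at the transition state, and O1-C6 stands at 14% of its change in bond order. Followed from one end to the other, along the path C2-C4 changes before O1-C6, and the path runs in one stage. The blind forecast that C2-C4 would be further along than O1-C6 at the transition state has the numbers leaning in its favour: they put C2-C4 ahead, though not by enough on every measure for a firm call.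

Which partner gives electrons? In the calculation partner B has given up 0.13 e of charge at the transition state.

Only now the energies, and their convention comes with them: what follows is electronic energy at ωB97M-V/def2-TZVP on geometries from B3LYP-D3(BJ)/def2-SVP in the gas phase wherever nothing else is named, with each barrier counted from the complex of the two partners. The step has a barrier of 13.2 kcal/mol in electronic energy above the complex of the two partners at ωB97M-V/def2-TZVP//B3LYP-D3(BJ)/def2-SVP in the gas phase. It ends with a reaction energy in electronic energy between the minima at the two ends of the path at ωB97M-V/def2-TZVP//B3LYP-D3(BJ)/def2-SVP in the gas phase that comes to -52.8 kcal/mol. Regarding the height of the climb, the blind forecast of 9.0 kcal/mol for the barrier in electronic energy above the complex of the two partners at ωB97M-V/def2-TZVP//B3LYP-D3(BJ)/def2-SVP in the gas phase lies 4.2 kcal/mol under the calculated value.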